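`C=CC[N+:2](=[CH2:7])[O-:8].C1C[CH:4]=[CH:1]O1>>C=CC[N:2]1[CH2:7][C@H:1]2OCC[C@H:4]2[O:8]1`

`C1CC1[N+:2](=[CH2:7])[O-:8].C1C[CH:4]=[CH:1]O1>>C1C[C@H:4]2[O:8][N:2](C3CC3)[CH2:7][C@H:1]2O1`

The two reactions drawn here belong to one class: read from left to right, each is a 1,3-dipolar cycloaddition of a nitrone to an alkene.

One change separates the two: the allyl member has an allyl group on N2, and the cyclopropyl member has a cyclopropyl group there. Everything else in the drawings is identical. Nitrone part: C7, N2 and O8 make up the three-atom unit, with C7 a methylene end double-bonded to N2, a formal plus charge on N2 and a formal minus charge on O8. Alkene part, same in both: dihydrofuran, a five-membered ring with one oxygen. C1 is the alkene carbon bonded to the ring oxygen; C4 is its alkene neighbour.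

Bond changes, same for both members: two bonds form, C7-C1 and O8-C4. C7-N2 drops to a single bond, and so does C1-C4. Nothing drawn breaks outright.

Where the changed group sits: on N2, the middle atom of the unit. N2 takes no new bond, but it is directly bonded to C7 and O8, the two atoms that do. The allyl group is attached through its saturated carbon, and its own double bond stays as drawn; the cyclopropyl ring stays intact.

Each product is a fused bicycle: a new five-membered ring of N2, C7, C1, C4 and O8 shares C1-C4 with the oxygen ring, and N2 is now neutral and still carries its group.

A gap is called only where it is larger than 1.0 kcal/mol; the geometries come from B3LYP-D3(BJ)/def2-SVP for both levels; a barrier means, for both members, the height above the separated molecules; every barrier below is an electronic energy in the gas phase.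

For the allyl member the barrier at B3LYP-D3(BJ)/def2-SVP is 8.2 kcal/mol, for the cyclopropyl member it is 9.8 kcal/mol; the gap is 1.6 kcal/mol, and the lower barrier is the allyl member's.

The allyl member's barrier stands at 13.2 kcal/mol and the cyclopropyl member's at 14.7 kcal/mol at B3LYP-D3(BJ)/def2-TZVP; the allyl member's is the lower by 1.5 kcal/mol.

Going from B3LYP-D3(BJ)/def2-SVP to B3LYP-D3(BJ)/def2-TZVP, the barrier of the allyl member moves by +5.0 kcal/mol, that of the cyclopropyl member by +4.9 kcal/mol; with its sign, as the cyclopropyl member's barrier less the allyl member's, the gap reads +1.6 kcal/mol and then +1.5 kcal/mol: a move of 0.1 kcal/mol.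

Taking the counted pairs of the class together, 436 pairs of 554 reactions, the sizes of the moves have these medians: 5.5 kcal/mol for a barrier, 0.5 kcal/mol for a gap; for eight of ten gaps the move is 1.0 kcal/mol or less; of the 321 pairs with a called gap at B3LYP-D3(BJ)/def2-SVP the order is the same at B3LYP-D3(BJ)/def2-TZVP for 289, the other way round for 2 and too close to call for 30; the class's count takes in this pair too.

If a further pair of this class is in question, the gap at B3LYP-D3(BJ)/def2-TZVP is usually found within 1.0 kcal/mol of the gap at B3LYP-D3(BJ)/def2-SVP; against a gap's 0.5 kcal/mol, a barrier's own median move is 5.5 kcal/mol: twice as much or more; these numbers leave aside how near either level comes to the truth.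

With 0.1 kcal/mol, the move of this pair's gap lies within the allowance of 1.0 kcal/mol; the pair's order holds: the allyl member has the lower barrier at B3LYP-D3(BJ)/def2-SVP and at B3LYP-D3(BJ)/def2-TZVP.

How often such an estimate holds was counted on some computed cases of the class; for further cases it may hold less often.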